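Two bonds have to be made or broken in `CC(C)(C)[S@@:2](=O)[O:5][CH2:3][C:7]([N+](=O)[O-])=[CH2:6]>>CC(C)(C)[S:2](=O)([CH2:6][C:7]([N+](=O)[O-])=[CH2:3])=[O:5]`: C6-S2 forms and C3-O5 breaks. S2 starts out bound to O5 and ends bound to C6, the methylene end of the carbon-carbon double bond. The nitro group stays on C7 and the tert-butyl group stays on S2. On the left the double bond lies between C6 and C7; on the right it lies between C7 and C3. So C6-C7 drops to a single bond and C7-C3 rises to a double bond, and O5-S2 rises to a double bond as well. S2, O5, C3, C7 and C6 are the reacting atoms, and at the transition state they form a ring of five atoms. As drawn, from left to right, this step is a [2,3] rearrangement of an allyl sulfinate to an allyl sulfone.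

How high is the barrier of this step? Which quantity is meant by that word, on which level, in which medium? Before any number can carry meaning, its terms have to be stated: unless something else is named, an energy here is an electronic energy at ωB97M-V/def2-TZVP on geometries from B3LYP-D3(BJ)/def2-SVP in the gas phase and a barrier is counted from the reactant at its lowest located minimum. The step faces a 26.6 kcal/mol barrier at ωB97M-V/def2-TZVP//B3LYP-D3(BJ)/def2-SVP in the gas phase, in electronic energy, above the reactant at its lowest located minimum.

What does zero-point energy do to that figure? With it, the step has a 26.0 kcal/mol barrier at ωB97M-V/def2-TZVP//B3LYP-D3(BJ)/def2-SVP in the gas phase, in electronic energy with zero-point energy, above the reactant at its lowest located minimum. And enthalpy? Here the step has a 25.5 kcal/mol barrier at ωB97M-V/def2-TZVP//B3LYP-D3(BJ)/def2-SVP in the gas phase, in enthalpy, above the reactant at its lowest located minimum. The next question is free energy. The step then carries a 27.7 kcal/mol barrier at ωB97M-V/def2-TZVP//B3LYP-D3(BJ)/def2-SVP in the gas phase, in free energy (harmonic, 1 atm), above the reactant at its lowest located minimum. In the treatment of low modes after Grimme, each vibration's entropy lies between that of a harmonic oscillator and that of a free rotor, closer to the rotor the softer the vibration, while zero-point energy and enthalpy stay harmonic. With that treatment the step has a 26.8 kcal/mol barrier at ωB97M-V/def2-TZVP//B3LYP-D3(BJ)/def2-SVP in the gas phase, in free energy (low modes after Grimme, 1 atm), above the reactant at its lowest located minimum. Does the standard state matter? Changed to the other one, the harmonic treatment gives a 27.7 kcal/mol barrier at ωB97M-V/def2-TZVP//B3LYP-D3(BJ)/def2-SVP in the gas phase, in free energy (harmonic, 1 M), above the reactant at its lowest located minimum. The treatment after Grimme then gives a 26.8 kcal/mol barrier at ωB97M-V/def2-TZVP//B3LYP-D3(BJ)/def2-SVP in the gas phase, in free energy (low modes after Grimme, 1 M), above the reactant at its lowest located minimum.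

All of this comes from one method on one set of geometries. What has to be known next is what other levels give there. Level after level on the same structures (the saddle point and the minima on both sides, from B3LYP-D3(BJ)/def2-SVP), the barrier in electronic energy above the reactant at its lowest located minimum in the gas phase reads 28.4 kcal/mol at B3LYP-D3(BJ)/def2-SVP, 22.4 kcal/mol at B3LYP-D3(BJ)/def2-TZVP, 20.6 kcal/mol at PBE0-D3(BJ)/def2-TZVP, 29.7 kcal/mol at ωB97X-D/6-311+G(d,p) and 26.6 kcal/mol at ωB97M-V/def2-TZVP. How far does each sit from the level of the geometries themselves? With B3LYP-D3(BJ)/def2-SVP as the reference, B3LYP-D3(BJ)/def2-TZVP//B3LYP-D3(BJ)/def2-SVP gives a barrier, counted from the reactant at its lowest located minimum, that is 6.0 kcal/mol lower, in electronic energy in the gas phase. Likewise, with B3LYP-D3(BJ)/def2-SVP as the reference, PBE0-D3(BJ)/def2-TZVP//B3LYP-D3(BJ)/def2-SVP gives a barrier, counted from the reactant at its lowest located minimum, that is 7.8 kcal/mol lower, in electronic energy in the gas phase. Lastly, with B3LYP-D3(BJ)/def2-SVP as the reference, ωB97X-D/6-311+G(d,p)//B3LYP-D3(BJ)/def2-SVP gives a barrier, counted from the reactant at its lowest located minimum, that is 1.3 kcal/mol higher, in electronic energy in the gas phase.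

One question is left: the medium. What happens to the barrier in a continuum? The barrier, counted from the reactant at its lowest located minimum, falls by 3.0 kcal/mol on the way from the gas phase into a conductor-like polarizable continuum model of acetonitrile, at B3LYP-D3(BJ)/def2-SVP, in electronic energy. With the other model of that solvent, the barrier, counted from the reactant at its lowest located minimum, falls by 3.3 kcal/mol on the way from the gas phase into the SMD (solvation model based on density) continuum model of acetonitrile, at B3LYP-D3(BJ)/def2-SVP, in electronic energy. In the second solvent, the barrier, counted from the reactant at its lowest located minimum, falls by 1.7 kcal/mol on the way from the gas phase into a conductor-like polarizable continuum model of toluene, at B3LYP-D3(BJ)/def2-SVP, in electronic energy. With its other model, the barrier, counted from the reactant at its lowest located minimum, falls by 1.5 kcal/mol on the way from the gas phase into the SMD (solvation model based on density) continuum model of toluene, at B3LYP-D3(BJ)/def2-SVP, in electronic energy.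

Where does the step lead? The step has a reaction energy of 1.9 kcal/mol at B3LYP-D3(BJ)/def2-SVP in the gas phase, in electronic energy, between the minima at the two ends of the path. The step shows a reaction energy of -11.3 kcal/mol at ωB97M-V/def2-TZVP//B3LYP-D3(BJ)/def2-SVP in the gas phase, in electronic energy, between the minima at the two ends of the path.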